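Start with what the drawing shows, and claim nothing beyond it. The reaction as drawn for the methyl member is `Fc1ccc([C:2]#[N+:4][O-:9])cc1.C[C:1]#[CH:5]>>C[c:1]1[c:2](-c2ccc(F)cc2)[n:4][o:9][cH:5]1`. A methyl group stands on C1, a hydrogen stands on C5, and the fluorophenyl ring stands on C2 of the other molecule. C2 is bonded to N4, and N4 to O9. Two bonds form, C2-C1 and O9-C5, and C1, C2, N4, O9 and C5 end up in a ring of five atoms. The cyclopropyl member uses `[CH:5]#[C:1]C1CC1` in place of `[CH:5]#[C:1]C`, with the same partner `[O-][N+]#Cc1ccc(F)cc1`. One group differs: a cyclopropyl ring stands on C1 where the methyl group stood. It is attached directly to an atom that gains a bond, and the rest of the two reactions is drawn alike.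

What has to be known? Does a change on C1 touch the barrier at all, and in which direction? Does the saddle point look any different at the new bond on C1, or at the one on C5? Where does each reaction end? A drawing cannot answer these, and numbers are needed.

The convention comes first. What follows is electronic energy at ωB97M-V/def2-TZVP on geometries from B3LYP-D3(BJ)/def2-SVP in the gas phase, with each barrier counted from the separated molecules, wherever nothing else is named. In the calculation, the methyl member has a barrier of 16.6 kcal/mol in electronic energy above the separated molecules at ωB97M-V/def2-TZVP//B3LYP-D3(BJ)/def2-SVP in the gas phase for the methyl member. The cyclopropyl member has a barrier of 15.6 kcal/mol in electronic energy above the separated molecules at ωB97M-V/def2-TZVP//B3LYP-D3(BJ)/def2-SVP in the gas phase for the cyclopropyl member. Placed side by side, the barrier in electronic energy above the separated molecules at ωB97M-V/def2-TZVP//B3LYP-D3(BJ)/def2-SVP in the gas phase of the cyclopropyl member lies 1.1 kcal/mol below that of the methyl member.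

A barrier is one number, and the saddle point behind it has to be examined on its own. The group stands on C1. The bond to ask about next is C2-C1, and then O9-C5, formed at the neighbouring C5. Has either one come further than the other, in either member? The measure needs stating. The bond orders are of Wiberg's kind, in the IAO basis, at B3LYP-D3(BJ)/def2-SVP. At the transition state of the methyl member, C2-C1 and O9-C5 are about equally far along. Now the same question for the other group. At the transition state of the cyclopropyl member, C2-C1 and O9-C5 are about equally far along.

Do the two saddle points differ in the lengths of these bonds, or in how evenly they change? The two members are about the same in the C2-C1 distance, the O9-C5 distance, the mean share of their change in bond order that the two forming bonds have made and the synchronicity, all at the transition state. Where do they stand on the path from reactants to product? The transition state is early in both members.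

What remains is the end of the step, the product as drawn: `Cc1conc1-c1ccc(F)cc1` for the methyl member and `Fc1ccc(-c2nocc2C2CC2)cc1` for the cyclopropyl member. How much energy separates it from the starting molecules? As computed, the reaction energy in electronic energy between the separate, relaxed molecules of the two sides at ωB97M-V/def2-TZVP//B3LYP-D3(BJ)/def2-SVP in the gas phase for the methyl member, -81.4 kcal/mol, is higher than that for the cyclopropyl member, -82.6 kcal/mol.

One last question: does the gap between the barriers hang on the method used for the energy? As computed, the barrier in electronic energy above the separated molecules at B3LYP-D3(BJ)/def2-SVP in the gas phase for the cyclopropyl member, 11.8 kcal/mol, is lower than that for the methyl member, 13.0 kcal/mol.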